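The forecaster's first thought on `CC(C)[C:5]1=[CH:7][CH:8]=[CH:6][C@@:4]1(C)[CH:1]=O>>CC(C)[C@:5]1([CH:1]=O)[CH:7]=[CH:8][CH:6]=[C:4]1C` was that the two sides would be isomers of one substituted cyclopentadiene, differing only in which ring carbon carried the formyl group. As drawn, from left to right, this step is a [1,5]-sigmatropic shift of an acyl group around a cyclopentadiene ring. Both drawings hold a five-membered carbon ring. On the left, C4 bears the methyl group and the formyl carbon C1, while its ring neighbour C5 bears the isopropyl group. The bond C1-C4 breaks and the bond C1-C5 forms, so the formyl carbon passes from C4 to C5. In the ring, C5-C7 and C8-C6 each drop to a single bond, and C4-C6 and C7-C8 each rise to a double bond.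

The forecaster reasoned that the migrating group would matter most. It thought that the formyl carbon had a low-lying carbonyl pi antibonding orbital. That orbital should accept electron density from the diene pi system in a bridged transition state. The forecaster argued that a carbonyl carbon could bridge two ring carbons with ease. It thought that an alkyl shift would require a three-centre bond built only from a carbon sigma orbital. Acyl groups were therefore expected to move much more easily than alkyl groups. The forecaster inferred a barrier well below that of a methyl shift and somewhat below that of a hydrogen shift in the same ring. The forecaster judged that the methyl and isopropyl groups would have only a small influence on that barrier.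

Because the reaction should be almost degenerate, the transition state was expected to be close to symmetric. The forecaster pictured the formyl carbon bridging the two ring carbons at roughly equal distances. It assumed that the product would lie marginally higher in energy because the formyl group would end up on the carbon bearing the isopropyl group. From this it inferred that the forming bond should be slightly longer than the breaking one, but that reasoning runs the Hammond postulate backwards, since an uphill step favours a later transition state with a shorter forming bond. The forecaster held that the position should be called central.

The calculation finds that the path has a single stage. How high is the barrier? Here the level is ωB97M-V/def2-TZVP//B3LYP-D3(BJ)/def2-SVP in the gas phase, energies are told in electronic energy and a barrier is measured from the reactant at its lowest located minimum, save where something else is named. With the saddle point and the minima on both sides kept as optimised at B3LYP-D3(BJ)/def2-SVP, the barrier in electronic energy above the reactant at its lowest located minimum in the gas phase comes to 12.9 kcal/mol at B3LYP-D3(BJ)/def2-SVP, 12.8 kcal/mol at B3LYP-D3(BJ)/def2-TZVP, 12.4 kcal/mol at M06-2X/6-311+G(d,p), 10.3 kcal/mol at PBE0-D3(BJ)/def2-SVP and 13.4 kcal/mol at ωB97M-V/def2-TZVP. The blind forecast of 23.0 kcal/mol for the barrier in electronic energy above the reactant at its lowest located minimum at ωB97M-V/def2-TZVP//B3LYP-D3(BJ)/def2-SVP in the gas phase was 9.6 kcal/mol too high. Between the two ends of the step lies a -0.5 kcal/mol reaction energy at ωB97M-V/def2-TZVP//B3LYP-D3(BJ)/def2-SVP in the gas phase, in electronic energy, between the reactant and the product, each at its lowest located minimum. A change of medium is tried on the barrier as well. At B3LYP-D3(BJ)/def2-SVP, in electronic energy, the SMD (solvation model based on density) continuum model of acetonitrile in place of the gas phase moves the barrier, counted from the reactant at its lowest located minimum, by 0.8 kcal/mol: the two values count as about the same.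

The geometry comes next, starting with the breaking bond, which has C1-C4 at 1.55 Å at the reactant end of the path. The optimised saddle point has C1-C4 at 1.85 Å at the transition state. The forecast of 2.08 Å for C1-C4 was 0.23 Å too long. The forming bond stands at the saddle point with C1-C5 at 1.87 Å. The forecast of 2.16 Å for C1-C5 was 0.29 Å too long. The path closes with C1-C5 at 1.55 Å at the product end of the path. Side by side, C1-C5 at the transition state, 1.87 Å, and C1-C4, 1.85 Å, are about the same.

Lengths give one view of the saddle point, and electron counts give another. The bond orders are of Wiberg's kind, in the IAO basis and the charges are IAO charges, at B3LYP-D3(BJ)/def2-SVP. Around the formyl carbon stand a bond order of 0.46 for C1-C4 at the transition state and a bond order of 0.44 for C1-C5. Within the ring the saddle point has a bond order of 1.27 for C4-C6 and a bond order of 1.43 for C7-C8. Beside them stand a bond order of 1.29 for C5-C7 and a bond order of 1.45 for C8-C6. For the charges, the path begins with 0.26 e on C1 at the reactant end of the path, -0.01 e on C4 and 0.01 e on C5. The saddle point has 0.26 e on C1 at the transition state, 0.01 e on C4 and 0.00 e on C5. Its motion appears as a single imaginary frequency of 436i cm-1. Within that mode, C1-C4 makes up 53% of the stretching of the two forming and breaking bonds in the imaginary mode, and C1-C5 makes up 47% of the stretching of the two forming and breaking bonds in the imaginary mode. Bond by bond, C1-C4 has covered 52% of the way to its product bond order at the transition state, and C1-C5 has covered 46% of the way to its product bond order. On average the two forming and breaking bonds stand at 49% of their change in bond order. The blind forecast that the transition state would be central holds: this is a central transition state.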